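How high is the barrier for this substrate and the allyl bromide, and how long are the two changing bonds at the transition state?

Let us begin with what the forecaster could see, and what it could not. It had the structures and the list of bonds that change. It had no number of the calculation.

Here is the step as drawn: `c1c(ccc(c1)Br)C1C[C@@H](c2cc(Br)cc[c:7]2[O-:8])N(C(C)=O)N=1.[Br:4][CH2:2]C=C>>c1(ccc(cc1)Br)C1=NN(C(=O)C)[C@H](c2cc(cc[c:7]2[O:8][CH2:2]C=C)Br)C1.[Br-:4]`. As drawn, the step is an SN2 attack on an alkyl halide by an aryloxide.

Read the left side with care. The substrate bears its formal negative charge on O8, and O8 is bonded to the ring carbon C7. The same ring also carries a bromine atom and a five-membered ring with two nitrogen atoms, and an acetyl group sits on one of those nitrogens. In the allyl bromide, C2 carries Br4 and is bonded to one carbon of a carbon-carbon double bond. On the right side, O8-C2 is a new bond, C2-Br4 is lost, and Br4 stands alone as bromide.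

From these structures the forecaster reasoned toward a barrier. It reasoned that the ring bromine would weaken the nucleophile somewhat. The forecaster judged that the attacked carbon was primary, so any penalty from its surroundings should be small. The forecaster expected the neighbouring vinyl group to lower the barrier through overlap of its π system with the bonds being made and broken. The forecaster assumed that attraction between the anion and the neutral partner would bring the electronic energy of the transition state down to about that of the separated partners. It reasoned that joining two species into one would carry an entropy penalty in free energy, and it concluded that the free energy barrier would be positive.

The forecaster expected C2-Br4 to be stretched at the transition state. It expected O8-C2 to remain long there, and it reasoned that a weak, delocalised nucleophile would need to come in fairly close.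

Now to the calculation. OrbMol v2 (a neural network potential) provided energies and coordinates. Gas-phase free energy (low modes treated after Grimme, 298 K, 1 atm) is meant, measured from the separated molecules, save where noted.

This step has a -1.1 kcal/mol reaction energy, between the separate, relaxed molecules of both sides. The reactants face a barrier of 15.7 kcal/mol. The blind guess of 11.0 kcal/mol for the barrier was 4.7 kcal/mol too low. The path began from one initial conformer.

Next come the bonds. Wiberg bond orders and charges are those of GFN2-xTB. The saddle point shows an O8-C2 bond order of 0.29 at the saddle, a C2-Br4 bond order of 0.49 and a C7-O8 bond order of 1.33. Across the two partners, the substrate has given up charge at the transition state, and the allyl bromide has taken up charge at the transition state.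

Now take the breaking bond. The allyl bromide has a C2-Br4 distance of 1.97 Å at the path's start, and the saddle point has C2-Br4 of length 2.44 Å at the saddle. The guess of 2.33 Å for C2-Br4 was 0.11 Å too short.

For the forming bond, the product has O8-C2 measuring 1.44 Å in the path's last minimum, and the saddle point has O8-C2 of length 2.07 Å in the transition state. The guess of 2.03 Å for O8-C2 ended up 0.04 Å too short. The potential aims to copy ωB97M-V/def2-TZVPD.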